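The reactant `O=[c:1]1[nH][c:7](CO)[cH:9][o:8]1` is a five-membered ring. In it the carbonyl carbon C1 is bonded to an exocyclic oxygen, to the ring nitrogen that bears a hydrogen, and to the ring oxygen O8. The nitrogen is in turn joined to C7, which carries the hydroxymethyl group. C7 is drawn with a double bond to C9, and C9 carries one hydrogen and closes the ring through O8. In the product `[O:8]=[CH:9][C:7]1(CO)N[C:1]1=O` the atoms C1, the nitrogen and C7 make up a three-membered ring. C7 keeps its hydroxymethyl group and now also bears a formyl group built from C9 and O8. Reading one drawing against the other, C1-O8 breaks and C1-C7 forms. C7-C9 drops to a single bond, and C9-O8 rises to a double bond. The labelled equation is `O=[c:1]1[nH][c:7](CO)[cH:9][o:8]1>>O=[C:1]1N[C:7]1(CO)[CH:9]=[O:8]`. The reacting atoms C1, C7, C9 and O8 form a ring of four atoms at the transition state.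

A forecast made from the structures alone ran as follows. The forecaster reasoned that a conjugated ring would be traded for a much less stable small ring. The newly made carbonyl group on C9 was not expected to repay that cost. The forecaster concluded that the barrier should be very costly, and that the transition state should be late. The forecaster argued that a shift of an acyl carbon across this unit would have poor orbital overlap. It reasoned that the carbonyl group and the nitrogen lone pair would relieve C1 as the oxygen departs, so that C1-O8 should give way before C1-C7 closes. No intermediate was expected, and the path should run in one stage.

Two conventions come ahead of the numbers. For the energies, the level is B3LYP-D3(BJ)/def2-SVP in the gas phase and the energies are given in electronic energy, unless something else is named; a barrier is counted from the minimum at the reactant end of the path. For the bonds, by bond order is meant the Wiberg bond order in the IAO basis.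

The path is followed from the reactant end, and the thing to watch at the start of the stretch is the pair of bonds at C1. In the calculation, 1% into the stretch of the path in which the bonds change, the electronic energy at B3LYP-D3(BJ)/def2-SVP in the gas phase stands at 30.3 kcal/mol above the minimum at the reactant end of the path; C1-C7 is 2.22 Å long (bond order 0.01), C1-O8 is 1.49 Å long (0.87).

What to look at next is the transition state: where it lies, and how the atoms stand there. On the location, the transition state lies at 55% of the stretch of the path in which the bonds change. At that place 55% into the stretch of the path in which the bonds change, the electronic energy at B3LYP-D3(BJ)/def2-SVP in the gas phase stands at 61.4 kcal/mol above the minimum at the reactant end of the path; C1-C7 is 2.14 Å long (bond order 0.18), C1-O8 is 2.43 Å long (0.11). The blind forecast that the transition state would be late does not hold: judged by how far the bond changes have come, the transition state is central.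

The height of that point is the next question. The path itself has a barrier in electronic energy above the minimum at the reactant end of the path at B3LYP-D3(BJ)/def2-SVP in the gas phase that comes to 61.4 kcal/mol. A single-point energy on the same geometries yields a barrier in electronic energy above the minimum at the reactant end of the path at ωB97M-V/def2-TZVP//B3LYP-D3(BJ)/def2-SVP in the gas phase that comes to 62.5 kcal/mol. Against the path's own figure, the blind forecast of 60.0 kcal/mol for the barrier in electronic energy above the minimum at the reactant end of the path at B3LYP-D3(BJ)/def2-SVP in the gas phase lies 1.4 kcal/mol under the calculated value and counts as a hit.

Now the sequence of the two bonds at C1. C1-O8 is half changed at 22% of the stretch of the path in which the bonds change, and C1-C7 is half changed at 77% of that stretch. The blind forecast that C1-O8 would change before C1-C7 along the path holds: along the path C1-O8 changes before C1-C7.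

As to the number of stages, the forecast that the path would run in one stage holds: the path has a single stage.

What remains is the product end of the stretch, where the three-membered ring is the thing to inspect. There, 99% into the stretch of the path in which the bonds change, the electronic energy at B3LYP-D3(BJ)/def2-SVP in the gas phase stands at 49.5 kcal/mol above the minimum at the reactant end of the path; C1-C7 is 1.60 Å long (bond order 0.75), C1-O8 is 2.68 Å long (0.03).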